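`C[C@H:8](C1CCC1)[OH:4].COC[CH:7]=[O:9]`

C8 carries four groups: a methyl group, a cyclobutyl ring of four carbons, the hydroxyl oxygen O4 with its hydrogen H4, and the hydrogen H8. C7 is an aldehyde carbon, double-bonded to O9 and joined to a methoxymethyl group. The step as drawn is `C[C@H:8](C1CCC1)[OH:4].COC[CH:7]=[O:9]>>C[C:8](C1CCC1)=[O:4].COC[CH2:7][OH:9]`.

The step drawn here, read from left to right, is an uncatalysed transfer of two hydrogens from an alcohol to a carbonyl group.

H8-C7 and H4-O9 form, while H8-C8 and O4-H4 break. C8-O4 rises to a double bond and C7-O9 drops to a single bond. The cyclobutyl ring and the methoxymethyl group stay as drawn on both sides.

What might one expect from these structures alone? The forecaster reasoned that H4 would pass from one oxygen to the other at small cost. It thought that O4-H4 would therefore change before H8-C7. The forecaster judged that H8 would have to leave C8 and cross to C7, and that this would be the demanding part of the step. It argued that cleaving a carbon-hydrogen bond with no strong polar assistance should be costly. The barrier was thought to come from this crossing above all. The forecaster reasoned that the two sides of the reaction should lie close in energy, so the transition state should stand near the middle of the path. Both hydrogens were expected to cross through a single transition state, in one stage.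

Now to the calculation. The setting, unless another is named: electronic energy, B3LYP-D3(BJ)/def2-SVP, the gas phase, with a barrier measured from the complex of the two partners. Charges are IAO charges and bond orders are Wiberg bond orders in the IAO basis.

On the climb, the atoms to watch are H8 and H4: at 27% of the stretch of the path in which the bonds change, the electronic energy at B3LYP-D3(BJ)/def2-SVP in the gas phase is 14.3 kcal/mol above the complex of the two partners, with H8-C7 at 1.64 Å (bond order 0.13), H4-O9 at 1.57 Å (0.13), H8-C8 at 1.12 Å (0.79), O4-H4 at 0.98 Å (0.74).

Where does the transition state lie? 51% of the stretch of the path in which the bonds change lies before the transition state. The blind forecast that the transition state would be central holds: at the transition state the four forming and breaking bonds stand, on average, at 48% of their change in bond order; under 40% counts as early and over 60% as late, so it is central; the per cent of the stretch measures something else, the place on the way.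

How high does that transition state stand? The calculation gives a barrier of 29.8 kcal/mol at ωB97M-V/def2-TZVP//B3LYP-D3(BJ)/def2-SVP in the gas phase, in electronic energy, above the complex of the two partners. The path's own figure is a barrier of 24.6 kcal/mol at B3LYP-D3(BJ)/def2-SVP in the gas phase, in electronic energy, above the complex of the two partners. The blind forecast of 30.0 kcal/mol for the barrier in electronic energy above the complex of the two partners at B3LYP-D3(BJ)/def2-SVP in the gas phase came out 5.4 kcal/mol too high.

Do the bonds change together or one after the other? Along the path H8-C8 and O4-H4 change together. For the sequence of O4-H4 and H8-C7, the blind forecast that O4-H4 would change before H8-C7 along the path stays open: the calculation does not settle it. As for the shape of the path, the forecast that the path would run in one stage holds: along the path the bonds change in one stage.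

Beyond the transition state, the bonds to look at are H8-C8 and O4-H4: at 75% of the stretch of the path in which the bonds change, the electronic energy at B3LYP-D3(BJ)/def2-SVP in the gas phase is 9.8 kcal/mol above the complex of the two partners, with H8-C7 at 1.11 Å (bond order 0.84), H4-O9 at 0.99 Å (0.72), H8-C8 at 1.72 Å (0.09), O4-H4 at 1.51 Å (0.16).

The path goes on beyond the point at 75% of that stretch: the energy there is still 15.2 kcal/mol above the minimum at the product end of the path. The whole step carries a -5.4 kcal/mol reaction energy at B3LYP-D3(BJ)/def2-SVP in the gas phase, in electronic energy, between the minima at the two ends of the path. At this level and between these minima, the step is more downhill than the forecaster expected when it put the two sides close in energy.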